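`C[S@@:1]([CH2:9][C:5](c1ccccc1F)=[CH2:2])=[O:7]>>C[S:1][O:7][CH2:2][C:5](c1ccccc1F)=[CH2:9]`

`C[S@:1]([CH2:9][C:5](C=O)=[CH2:2])=[O:7]>>C[S:1][O:7][CH2:2][C:5](C=O)=[CH2:9]`

As drawn, from left to right, either reaction is a [2,3]-sigmatropic rearrangement of an allylic sulfoxide or selenoxide (the Mislow-Evans type).

The 2-fluorophenyl member and the formyl member share one core: a methyl group on sulfur S1, an oxygen O7 double-bonded to that sulfur, and a methylene carbon C9 joining S1 to C5, with C5 double-bonded to the terminal methylene carbon C2. Each starting molecule is a methyl allyl sulfoxide with a substituent on the middle carbon of the allyl unit. In both members a new bond forms between C2 and O7, and the C9-S1 bond breaks. C5-C9 rises to a double bond, C2-C5 drops to a single bond, and S1-O7 drops to a single bond. The one change between the two sits on C5. In the 2-fluorophenyl member, C5 bears a benzene ring with a fluorine on the ring carbon ortho to the point of attachment; in the formyl member, C5 bears an aldehyde group. C5 keeps all its neighbours in the reaction, and it stands directly next to C2 and C9, the two carbons where a bond forms and a bond breaks. Each product is a sulfenate ester: methyl on S1, S1 bonded to O7, O7 bonded to C2, and C5 carrying its group and the terminal methylene C9.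

All barriers here are electronic energies in the gas phase; one set of geometries, from B3LYP-D3(BJ)/def2-SVP, serves both levels; a gap is called only where it is larger than 1.0 kcal/mol; for either member a barrier is the height above the reactant at its lowest located minimum. The barriers at M06-2X/def2-TZVP are 24.5 kcal/mol for the 2-fluorophenyl member and 23.5 kcal/mol for the formyl member; at 1.0 kcal/mol apart the two are too close to call. The 2-fluorophenyl member's barrier stands at 25.3 kcal/mol and the formyl member's at 24.2 kcal/mol at ωB97M-V/def2-TZVP; the gap is 1.1 kcal/mol, and the lower barrier is the formyl member's. The 2-fluorophenyl member's barrier moves by +0.8 kcal/mol from M06-2X/def2-TZVP to ωB97M-V/def2-TZVP, the formyl member's by +0.7 kcal/mol; the gap between the two, counted as the formyl member's barrier less the 2-fluorophenyl member's, changes from -1.0 kcal/mol to -1.1 kcal/mol, by 0.1 kcal/mol. Taking the counted pairs of the class together, 131 pairs of 119 reactions, a gap moves by 0.2 kcal/mol in the median where a barrier moves by 0.6 kcal/mol (sizes alone), and by 0.4 kcal/mol or less in eight pairs of ten; where the gap is called at M06-2X/def2-TZVP, in 78 pairs, the order holds at ωB97M-V/def2-TZVP in 75, turns in none and is too close to call in 3; this pair is among those counted. If a further pair of this class is in question, the gap at M06-2X/def2-TZVP carries over to ωB97M-V/def2-TZVP as it is, within 0.4 kcal/mol in eight cases of ten; the barriers themselves move at least twice as far: 0.6 kcal/mol in the median against 0.2 kcal/mol; how true either level is lies outside these numbers. This pair's own move of the gap, 0.1 kcal/mol, lies within the 0.4 kcal/mol that covers eight cases of ten; too close to call at M06-2X/def2-TZVP, the pair's order is called at ωB97M-V/def2-TZVP: the formyl member has the lower barrier.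

How often such an estimate holds was counted on some computed cases of the class; for further cases it may hold less often.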